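`Brc1ccc(C(c2ccc(Br)cc2)[S@H+:2][SiH2-:5])cc1`

Which bonds have to be made and broken among S2, H2 and Si5 in `Brc1ccc(C(c2ccc(Br)cc2)[S@H+:2][SiH2-:5])cc1>>Brc1ccc(C(c2ccc(Br)cc2)[S:2][SiH3:5])cc1`? The step drawn here, read from left to right, is a shift of a hydrogen from sulfur to silicon in the Lewis adduct of a silylene with a single thiol molecule, the second half of the insertion into the S-H bond, computed in the gas phase. The bond to make is Si5-H2 and the bond to break is S2-H2.

Which atoms does H2 pass between? It starts on S2 and ends on Si5, two atoms joined directly to each other.

What sits at S2 in the reactant? Three bonds leave this atom: to H2, to Si5 and to a carbon that carries one hydrogen and two phenyl rings, each ring with a bromine para to that carbon. S2 bears the formal positive charge and is drawn as a stereocentre.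

What sits at Si5 in the reactant? Two hydrogens and S2, along with the formal negative charge. The two charges stand on neighbouring atoms, and the molecule as a whole is neutral.

What is new in the product `[SiH3:5][S:2]C(c1ccc(Br)cc1)c1ccc(Br)cc1`? Si5 now bears three hydrogens, the former H2 among them, besides S2, and S2 is left with two bonds, to Si5 and to its carbon. Neither atom carries a formal charge any more.

Counted from the reactant at its lowest located minimum: electronic energies, gas phase, geometries from B3LYP-D3(BJ)/def2-SVP throughout. 14.7 kcal/mol at B3LYP-D3(BJ)/def2-SVP, 17.8 kcal/mol at ωB97M-V/def2-TZVP: this step's barrier moves by +3.1 kcal/mol between the two. That move has a median of +3.7 kcal/mol in its class (141 steps computed alike) and runs from +2.9 kcal/mol to +4.8 kcal/mol in eight of ten: this step lies inside that span. For a next step computed alike, put the ωB97M-V/def2-TZVP barrier at the B3LYP-D3(BJ)/def2-SVP barrier plus the class's median, allowance 1.1 kcal/mol: eight of ten or more of the counted steps lay inside. Taken as it is, this step's barrier at B3LYP-D3(BJ)/def2-SVP misses the one at ωB97M-V/def2-TZVP by 3.1 kcal/mol; with the median added it reads 18.4 kcal/mol and misses by 0.6 kcal/mol: within the allowance. This step belongs to the 141 steps counted.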